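`CC(=O)/[CH:7]=[N+:8](\C)[CH2-:1].C[Se][CH:9]=[CH2:5]`

If I change only the group on C9 of the alkene, what happens to the barrier of this ring closure, and what else changes along with it?

Let us take it slowly and begin with what the drawing shows. Here is one member of your series, the methylseleno one: `CC(=O)/[CH:7]=[N+:8](\C)[CH2-:1].C[Se][CH:9]=[CH2:5]>>C[Se][C@@H:9]1[CH2:1][N:8](C)[C@H:7](C(C)=O)[CH2:5]1`. The first molecule is the same in all five members: `CC(=O)/[CH:7]=[N+:8](\C)[CH2-:1]`. It is a dipole of three atoms in a row, C7, N8 and C1. C7 carries one hydrogen and an acetyl group, N8 carries a methyl group and the formal positive charge, and C1 is a methylene end with the formal negative charge. The second molecule is an alkene, here `C[Se][CH:9]=[CH2:5]`. C5 is its unsubstituted methylene end, and C9 is the carbon that bears the group. Each end of the dipole meets one end of the alkene: two bonds form, C7-C5 and C1-C9, and C5-C9 and C7-N8 each drop to a single bond. The product, `C[Se][C@H:9]1[CH2:5][C@@H:7](C(C)=O)[N:8](C)[CH2:1]1`, is a five-membered ring with one nitrogen in it. In that ring C5 lies between C7 and C9, and C1 lies between C9 and N8. The acetyl group stays on C7, and the varied group stays on C9.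

The difference between the members therefore sits directly on a reacting atom. The five alkenes are `[CH2:5]=[CH:9][Se]C` for methylseleno, `[CH2:5]=[CH:9]CC#N` for cyanomethyl, `[CH2:5]=[CH:9][N+](=O)[O-]` for nitro, `[CH2:5]=[CH:9]C(F)(F)F` for trifluoromethyl and `[CH2:5]=[CH:9]C` for methyl. Sort them by the atom bonded to C9. In the nitro member that atom is nitrogen, in the methylseleno member it is selenium, and in the other three it is carbon. Those three differ in what that carbon carries: three hydrogens in the methyl member, three fluorines in the trifluoromethyl member, and two hydrogens and a cyano group in the cyanomethyl member. In the cyanomethyl member a methylene carbon stands between C9 and the cyano group.

What could one foretell from the structures alone? The forecaster reasoned that C1 would act as the nucleophilic end of the dipole. It reasoned that the barrier would depend on how low the alkene's empty orbital lay and on how well the group on C9 could accommodate charge transfer. The forecaster expected that the nitro group would be by far the strongest acceptor and would give the lowest barrier. The forecaster expected that the trifluoromethyl group would withdraw by induction alone and would come second. The cyanomethyl group was expected to come third, with its inductive pull weaker still at one carbon removed. The methylseleno group was expected to donate a lone pair into the alkene and to disfavor attack at its carbon. The forecaster thought that the polarizable selenium would partly compensate, and that this would leave the member fourth. The methyl group should be a weak donor with no such compensation, and that member should have the highest barrier.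

Now to the calculation. One convention covers the energies that come next: the setting, unless another is named: electronic energy, ωB97M-V/def2-TZVP//B3LYP-D3(BJ)/def2-SVP, the gas phase, with a barrier measured from the separated molecules. Now the barriers. The blind forecast that the barriers would rise in the order the nitro member, the trifluoromethyl member, the cyanomethyl member, the methylseleno member and the methyl member holds as far as the calculation tells them apart: in rising order of the barrier in electronic energy above the separated molecules at ωB97M-V/def2-TZVP//B3LYP-D3(BJ)/def2-SVP in the gas phase: the nitro member, -5.1 kcal/mol; the trifluoromethyl member, -0.6 kcal/mol; the cyanomethyl member, 2.6 kcal/mol, and the methylseleno member, 2.9 kcal/mol, about the same; the methyl member, 5.8 kcal/mol. Across the five the calculation has a range of 10.9 kcal/mol between the lowest and the highest value of the barrier in electronic energy above the separated molecules at ωB97M-V/def2-TZVP//B3LYP-D3(BJ)/def2-SVP in the gas phase in the series. The same five members also show a range of 11.4 kcal/mol between the lowest and the highest value of the barrier in electronic energy above the separated molecules at B3LYP-D3(BJ)/def2-SVP in the gas phase in the series.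

What else changes from one member to the next? Take one quantity at a time. Before the geometries, a second convention: the charges are IAO charges and the bond orders are of Wiberg's kind, in the IAO basis, at B3LYP-D3(BJ)/def2-SVP. A good place to look is the new bond at the carbon that carries the group, C1-C9. In rising order of the length of C1-C9 at the transition state: the methyl member, 2.25 Å, and the cyanomethyl member, 2.28 Å, about the same; the methylseleno member, 2.33 Å; the trifluoromethyl member, 2.38 Å; the nitro member, 2.50 Å.

Does the C1-C9 distance go along with the barrier?

Among the five members, in every pair that differs in both, the lower barrier in electronic energy above the separated molecules at ωB97M-V/def2-TZVP//B3LYP-D3(BJ)/def2-SVP in the gas phase goes with the longer C1-C9 distance at the transition state; in one further pair the barrier differs though that distance does not.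

Now the other new bond, C7-C5, beside its partner. C7-C5 at the transition state of the methyl member, 2.46 Å, is longer than C1-C9, 2.25 Å, and C1-C9 at the transition state of the cyanomethyl member, 2.28 Å, is shorter than C7-C5, 2.42 Å. C1-C9 at the transition state of the methylseleno member, 2.33 Å, is shorter than C7-C5, 2.38 Å. C7-C5 at the transition state of the trifluoromethyl member, 2.39 Å, and C1-C9, 2.38 Å, are about the same, and C1-C9 and C7-C5 are about equally far along at the transition state of the trifluoromethyl member. C7-C5 at the transition state of the nitro member, 2.27 Å, is shorter than C1-C9, 2.50 Å. As for the place on the path, the transition state is early in all five members.

Now the charge on C9, the atom that carries the group. In rising order of the charge on C9 at the transition state: the methylseleno member, -0.30 e; the trifluoromethyl member, -0.24 e; the cyanomethyl member, -0.16 e, and the nitro member, -0.16 e, and the methyl member, -0.14 e, about the same.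

Does that charge go along with the barrier?

Among the five members, in three of the six pairs that differ in both, the lower barrier in electronic energy above the separated molecules at ωB97M-V/def2-TZVP//B3LYP-D3(BJ)/def2-SVP in the gas phase goes with the more negative charge on C9 at the transition state, in the other three with the less negative: the two do not go one way together; in three further pairs the barrier differs though that charge does not.

Last comes the reaction energy, one member at a time. For the nitro member the calculation gives a reaction energy of -64.8 kcal/mol in electronic energy between the separate, relaxed molecules of the two sides at ωB97M-V/def2-TZVP//B3LYP-D3(BJ)/def2-SVP in the gas phase for the nitro member. The trifluoromethyl member has a reaction energy of -62.4 kcal/mol in electronic energy between the separate, relaxed molecules of the two sides at ωB97M-V/def2-TZVP//B3LYP-D3(BJ)/def2-SVP in the gas phase for the trifluoromethyl member. Next stands a reaction energy of -61.8 kcal/mol in electronic energy between the separate, relaxed molecules of the two sides at ωB97M-V/def2-TZVP//B3LYP-D3(BJ)/def2-SVP in the gas phase for the cyanomethyl member. The methyl partner brings a reaction energy of -60.8 kcal/mol in electronic energy between the separate, relaxed molecules of the two sides at ωB97M-V/def2-TZVP//B3LYP-D3(BJ)/def2-SVP in the gas phase for the methyl member. With the selenium on C9 there is a reaction energy of -59.0 kcal/mol in electronic energy between the separate, relaxed molecules of the two sides at ωB97M-V/def2-TZVP//B3LYP-D3(BJ)/def2-SVP in the gas phase for the methylseleno member.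

Does the reaction energy go along with the barrier?

Among the five members, in six of the seven pairs that differ in both, the lower barrier in electronic energy above the separated molecules at ωB97M-V/def2-TZVP//B3LYP-D3(BJ)/def2-SVP in the gas phase goes with the lower reaction energy between the separate, relaxed molecules of the two sides, in the other one with the higher; in two further pairs the barrier differs though the reaction energy does not.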